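`O=c1o[cH:6][cH:3][cH:5][cH:4]1.c1coc([CH:1]=[CH2:7])c1`

Reading the drawing before anything else. In the pyrone, C4 sits next to the carbonyl carbon and C6 sits on the ring oxygen. On the other partner, C1 carries the furan ring and C7 is the methylene end.

The reaction as drawn: `O=c1o[cH:6][cH:3][cH:5][cH:4]1.c1coc([CH:1]=[CH2:7])c1>>O=C1O[C@@H:6]2[CH:3]=[CH:5][C@H:4]1[C@@H:1](c1ccco1)[CH2:7]2`.

The step drawn here, read from left to right, is a Diels-Alder reaction of a 2-pyrone with an alkene.

Two bonds form, C4-C1 and C6-C7. C5-C3 rises to a double bond, while C4-C5, C3-C6 and C1-C7 each drop to a single bond.

From these structures one would expect the pyrone to be the electron-poor side and the furan-bearing vinyl group the electron-rich side. The forecaster reasoned that this pairing was only mildly polarized. The forecaster expected furyl donation and the carbonyl to ease the barrier slightly. The forecaster argued that trading two pi bonds for two sigma bonds should release much energy, and that the bridged lactone and the lost conjugation of vinyl group with furan should give some of it back. It thought the pyrone ring would cost little to give up.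

From here on, unless the sentence names something else, read every energy as electronic energy at ωB97M-V/def2-TZVP on geometries from B3LYP-D3(BJ)/def2-SVP in the gas phase and every barrier as measured from the separated molecules. The climb to the saddle point comes out as a barrier of 19.7 kcal/mol at ωB97M-V/def2-TZVP//B3LYP-D3(BJ)/def2-SVP in the gas phase, in electronic energy, above the separated molecules. The blind forecast of 22.0 kcal/mol for the barrier in electronic energy above the separated molecules at ωB97M-V/def2-TZVP//B3LYP-D3(BJ)/def2-SVP in the gas phase came out 2.3 kcal/mol too high.

Now the kinds of energy. Zero-point energy is the vibrational energy that a molecule keeps even at absolute zero. With that term the step has a barrier of 20.9 kcal/mol at ωB97M-V/def2-TZVP//B3LYP-D3(BJ)/def2-SVP in the gas phase, in electronic energy with zero-point energy, above the separated molecules. Enthalpy brings a barrier of 20.3 kcal/mol at ωB97M-V/def2-TZVP//B3LYP-D3(BJ)/def2-SVP in the gas phase, in enthalpy, above the separated molecules. Free energy brings a barrier of 33.9 kcal/mol at ωB97M-V/def2-TZVP//B3LYP-D3(BJ)/def2-SVP in the gas phase, in free energy (harmonic, 1 atm), above the separated molecules. The treatment of low modes gives a barrier of 34.6 kcal/mol at ωB97M-V/def2-TZVP//B3LYP-D3(BJ)/def2-SVP in the gas phase, in free energy (low modes after Grimme, 1 atm), above the separated molecules. A switch of standard state brings a barrier of 32.0 kcal/mol at ωB97M-V/def2-TZVP//B3LYP-D3(BJ)/def2-SVP in the gas phase, in free energy (harmonic, 1 M), above the separated molecules. Both changes at once leave a barrier of 32.7 kcal/mol at ωB97M-V/def2-TZVP//B3LYP-D3(BJ)/def2-SVP in the gas phase, in free energy (low modes after Grimme, 1 M), above the separated molecules.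

Level after level on the same structures (the saddle point and the minima on both sides, from B3LYP-D3(BJ)/def2-SVP), the barrier in electronic energy above the separated molecules in the gas phase reads 14.3 kcal/mol at B3LYP-D3(BJ)/def2-SVP, 17.9 kcal/mol at B3LYP-D3(BJ)/def2-TZVP, 19.1 kcal/mol at ωB97X-D/6-311+G(d,p), 17.6 kcal/mol at ωB97X-D/def2-SVP and 19.7 kcal/mol at ωB97M-V/def2-TZVP. Against the geometry's own level, from B3LYP-D3(BJ)/def2-SVP to B3LYP-D3(BJ)/def2-TZVP//B3LYP-D3(BJ)/def2-SVP the barrier, counted from the separated molecules, rises by 3.6 kcal/mol; both barriers are in electronic energy in the gas phase. Taken the same way, from B3LYP-D3(BJ)/def2-SVP to ωB97X-D/def2-SVP//B3LYP-D3(BJ)/def2-SVP the barrier, counted from the separated molecules, rises by 3.3 kcal/mol; both barriers are in electronic energy in the gas phase. A third comparison runs alike: from B3LYP-D3(BJ)/def2-SVP to ωB97X-D/6-311+G(d,p)//B3LYP-D3(BJ)/def2-SVP the barrier, counted from the separated molecules, rises by 4.8 kcal/mol; both barriers are in electronic energy in the gas phase.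

Continuum solvent comes last: at B3LYP-D3(BJ)/def2-SVP, in electronic energy, a conductor-like polarizable continuum model of acetonitrile in place of the gas phase moves the barrier, counted from the separated molecules, by 0.1 kcal/mol: the two values count as about the same; at B3LYP-D3(BJ)/def2-SVP, in electronic energy, the SMD (solvation model based on density) continuum model of acetonitrile in place of the gas phase moves the barrier, counted from the separated molecules, by 0.4 kcal/mol: the two values count as about the same. Then the other solvent: at B3LYP-D3(BJ)/def2-SVP, in electronic energy, a conductor-like polarizable continuum model of toluene in place of the gas phase moves the barrier, counted from the separated molecules, by 0.0 kcal/mol: the two values count as about the same; at B3LYP-D3(BJ)/def2-SVP, in electronic energy, the SMD (solvation model based on density) continuum model of toluene in place of the gas phase moves the barrier, counted from the separated molecules, by 0.1 kcal/mol: the two values count as about the same.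

Where the step leads. The path ends with a reaction energy of -21.7 kcal/mol at ωB97M-V/def2-TZVP//B3LYP-D3(BJ)/def2-SVP in the gas phase, in electronic energy, between the minima at the two ends of the path. The same path has a reaction energy of -14.1 kcal/mol at B3LYP-D3(BJ)/def2-SVP in the gas phase, in electronic energy, between the minima at the two ends of the path. The step has a reaction energy of -27.8 kcal/mol at ωB97M-V/def2-TZVP//B3LYP-D3(BJ)/def2-SVP in the gas phase, in electronic energy, between the separate, relaxed molecules of the two sides. The blind forecast of -21.0 kcal/mol for the reaction energy in electronic energy between the separate, relaxed molecules of the two sides at ωB97M-V/def2-TZVP//B3LYP-D3(BJ)/def2-SVP in the gas phase came out 6.8 kcal/mol too high.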